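Begin with what the forecaster had in front of it: the drawn structures and the list of bonds that change. It had no energy and no length from the calculation. You get the same view now, so here is the reaction as drawn: `c1(nc(sc1CCOc1c[c:8]([C:1](O)C(F)(F)F)ccc1O)-c1ccc(Cl)cc1)C.N#C[CH:5]=[CH2:3]>>c1(C)nc(-c2ccc(Cl)cc2)sc1CCOc1c[c:8](ccc1O)[C@@:1]([CH2:3][CH:5]C#N)(C(F)(F)F)O`.

What can you read off it? C1 carries a hydroxyl group and a trifluoromethyl group, and it is bonded to the ring carbon C8. In the acrylonitrile, C3 is the methylene end of the double bond and C5 bears the cyano group. One new bond forms, C1-C3, and nothing breaks. C3-C5 turns into a single bond.

The change drawn is an attack of a carbon radical on an alkene with an acceptor group.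

How high should the barrier be? The forecaster reasoned that spin on C1 would spread into the ring and onto the hydroxyl oxygen. It expected this stabilisation to fade on addition, and that loss should raise the barrier. The forecaster thought polarity would help: a nucleophilic radical should meet a good electron-poor acceptor. It reasoned that the trifluoromethyl group would weaken this help. It assumed that contacts between the two partners would be partly lost at the saddle point, and that this would add to the barrier.

What about the forming bond? The forecaster reasoned that a stabilised radical at a fully substituted C1 would keep C1-C3 long at the saddle point, but it mistook the effect of this stabilisation, which as a rule makes the saddle later and the forming bond shorter.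

Now the energies. Barriers start from the complex of both partners, as gas-phase electronic energy. The origin of the coordinates and energies is the neural network potential OrbMol v2.

What does the step give overall? The computation gives a -17.4 kcal/mol reaction energy from start to end of the path. And how high is the climb? For this addition you have a barrier that comes to 9.2 kcal/mol. The blind forecast of 11.0 kcal/mol for the barrier turned out 1.8 kcal/mol too high. The start is one located arrangement of the partners, in one conformer, which need not be the lowest.

Now turn to the geometry, bond by bond. For the alkene bond you have C3-C5 at 1.33 Å at the start of the path, C3-C5 at 1.37 Å at the saddle and C3-C5 at 1.49 Å at the path's end. The bond from the ring to the radical carbon appears as C8-C1 at 1.42 Å at the reactant end of the path, C8-C1 at 1.46 Å at the saddle and C8-C1 at 1.53 Å in the path's last minimum. And the new bond? The optimised structures have C1-C3 measuring 1.54 Å in the path's last minimum and C1-C3 at 2.17 Å in the transition structure. The forecast of 2.27 Å for C1-C3 was 0.10 Å too long. The potential imitates ωB97M-V/def2-TZVPD.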